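Bonds first, on this step: `[CuH:3]<-1(<-[C]2N(C(=C(N2C)C)C)C)<-[CH:2](Cn2c3ccc(cc3c(=O)n2Cc2ccccc2)[N+]([O-])=O)=[CH2:4]1>>[Cu:3]([CH2:4][CH2:2]Cn1n(Cc2ccccc2)c(=O)c2cc([N+]([O-])=O)ccc21)<-[C]1N(C(C)=C(C)N1C)C`. In the drawing C2-H3 forms, and Cu3-H3 and Cu3-C2 break. What happens here is the shift of a hydride from copper to the inner carbon of a bound alkene. Keep the labels straight: H3 travels, C2 receives it, and C4 stays on copper throughout.

Now, what sits on the metal? Cu3 carries H3 and holds the alkene C2-C4 side-on. The ligands on Cu3 at the start include a tetramethyl imidazolylidene carbene. C4 is the end carbon of that alkene, with two hydrogens on it. C2 is the inner carbon, with one hydrogen and a side chain that ends in a fused ring system bearing a nitro group, a ring carbonyl and a benzyl group. That ring system stays untouched in the drawing, and the carbene stays on Cu3 from start to end.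

The drawing leaves two things open, and I want both written down. Which alkene carbon ends up on copper, and who picked it? The drawing fixed the direction of addition, the calculation did not choose it, and the direction with Cu3 on C2 is not part of this account. Does the hydride have some other target in this molecule, say the nitro group or the carbonyl? Whether the hydride would take another group of the molecule first was not examined.

On to the calculation itself. OrbMol v2 (a neural network potential) yielded the energies and structures; the potential was trained to reproduce ωB97M-V/def2-TZVPD, and geometries and energies carry a correction from a small network, which learned at that level from related steps but from none that leave copper on the end carbon. The complex was computed as a singlet at all three points.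

Shape next, following the moving hydrogen. Cu3-H3 is 1.56 Å at the outset and 1.61 Å at the top. At the top C2-H3 stands at 1.61 Å. At the outset Cu3-C2 is 2.04 Å, at the top 2.03 Å. C2-C4 runs from 1.39 Å at the outset to 1.45 Å at the top. At the finish the drawing tells the story: Cu3 holds C4 and the carbene, C2 has taken H3 as an ordinary hydrogen on a saturated carbon, and the alkene has become a chain on copper. No bond lengths are given for the end, as too few were checked.

Last come the energies. The measure is gas-phase electronic energy, from the first minimum. This step has an activation barrier of 8.6 kcal/mol. One initial conformer stands behind the barrier. Counted from the start, the final form is 28.5 kcal/mol lower. The finish faces a return barrier of 37.1 kcal/mol. One caveat for my notes: zero-point energy is left out of the electronic energies, and a hydrogen moves in this step.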